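The groups on the reacting atoms can be read straight off the drawing of `C[N+:4](=[CH2:3])[N-:2]C(=O)C(F)(F)F.CS[C:1]#[C:5]C>>CS[C:1]1=[C:5](C)[CH2:3][N:4](C)[N:2]1C(=O)C(F)(F)F`. In the one molecule, C3 is a methylene end, joined by a double bond to N4. N4 bears a methyl group and the positive formal charge. Its neighbour N2 bears the negative formal charge and a trifluoroacetyl group, and the carbonyl carbon of that group stands directly on N2. In the other molecule, C1 and C5 are the two ends of a triple bond: C1 bears a methylthio group through its sulfur, and C5 bears a methyl group.

Two bonds form, C3-C5 and N2-C1. C3-N4 drops to a single bond, and C5-C1 drops to a double bond. As drawn, from left to right, this step is a 1,3-dipolar cycloaddition of an azomethine imine to an alkyne.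

How high is the barrier of this step, from which point is it counted, and how much does the number depend on the method behind it?

Take the height. The setting, unless another is named: electronic energy, ωB97M-V/def2-TZVP//B3LYP-D3(BJ)/def2-SVP, the gas phase, with a barrier measured from the separated molecules. On that count the calculation finds a 13.3 kcal/mol barrier in electronic energy above the separated molecules at ωB97M-V/def2-TZVP//B3LYP-D3(BJ)/def2-SVP in the gas phase.

From which other point can the count start? The same saddle point has a 17.4 kcal/mol barrier in electronic energy above the complex of the two partners at ωB97M-V/def2-TZVP//B3LYP-D3(BJ)/def2-SVP in the gas phase.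

How far apart do the two zeros lie at the level of the geometries? Counted from the complex of the two partners the barrier in electronic energy at B3LYP-D3(BJ)/def2-SVP in the gas phase is 7.0 kcal/mol higher than counted from the separated molecules. Keep basis-set superposition in mind: with a double-zeta basis, partners that sit close use each other's basis functions, so the complex and the saddle point both come out a few kcal/mol too low relative to the separated molecules.

What becomes of the barrier when only the method for the energy changes? The barrier in electronic energy above the separated molecules in the gas phase, always with the saddle point and the minima on both sides as optimised at B3LYP-D3(BJ)/def2-SVP, comes to 6.1 kcal/mol at B3LYP-D3(BJ)/def2-SVP, 10.2 kcal/mol at M06-2X/6-31G(d), 13.6 kcal/mol at M06-2X/def2-TZVP and 13.3 kcal/mol at ωB97M-V/def2-TZVP. Set against the level of the geometries, going from B3LYP-D3(BJ)/def2-SVP to M06-2X/6-31G(d)//B3LYP-D3(BJ)/def2-SVP, in electronic energy in the gas phase, raises the barrier, counted from the separated molecules, by 4.1 kcal/mol. In the same comparison, going from B3LYP-D3(BJ)/def2-SVP to M06-2X/def2-TZVP//B3LYP-D3(BJ)/def2-SVP, in electronic energy in the gas phase, raises the barrier, counted from the separated molecules, by 7.5 kcal/mol.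

What does a continuum medium around the molecules do to the number? Going from the gas phase to a conductor-like polarizable continuum model of acetonitrile at B3LYP-D3(BJ)/def2-SVP, in electronic energy, raises the barrier, counted from the separated molecules, by 2.0 kcal/mol. Alongside that, going from the gas phase to the SMD (solvation model based on density) continuum model of acetonitrile at B3LYP-D3(BJ)/def2-SVP, in electronic energy, raises the barrier, counted from the separated molecules, by 1.9 kcal/mol. For the third medium, going from the gas phase to a conductor-like polarizable continuum model of toluene at B3LYP-D3(BJ)/def2-SVP, in electronic energy, raises the barrier, counted from the separated molecules, by 1.2 kcal/mol.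

Where does the step lead? The drawn product is `CSC1=C(C)CN(C)N1C(=O)C(F)(F)F`, which holds a five-membered ring. The step has a reaction energy that comes to -45.9 kcal/mol in electronic energy between the minima at the two ends of the path at B3LYP-D3(BJ)/def2-SVP in the gas phase. The path shows a reaction energy that comes to -46.6 kcal/mol in electronic energy between the minima at the two ends of the path at ωB97M-V/def2-TZVP//B3LYP-D3(BJ)/def2-SVP in the gas phase.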